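`[H]/[N:7]=[C:4](O)/[CH:1]=[CH:8]\C`

Student: If a paper quotes a barrier for this ring closure, how much does that number depend on the level it was obtained at?

Tutor: Start with the ring of atoms in which the bonds change. At the saddle point the reacting atoms N7, C4, C1 and C8 form a ring of four atoms. The open-chain reactant is `[H]/[N:7]=[C:4](O)/[CH:1]=[CH:8]\C`. Read along its chain: N7 is doubly bonded to C4, C4 carries a hydroxyl group and is singly bonded to C1, and C1 is doubly bonded to C8, which bears the methyl group. The product is `C[C@H:8]1[NH:7][C:4](O)=[CH:1]1`. To get there, the two ends of the chain have to meet. C8-N7 forms as the one new bond. C1-C8 drops to a single bond. C4-C1 rises to a double bond. C4-N7 drops to a single bond. Nothing is split off, and the hydrogen on N7 stays where it is. The whole step is written `[H]/[N:7]=[C:4](O)/[CH:1]=[CH:8]\C>>C[C@H:8]1[NH:7][C:4](O)=[CH:1]1`.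

Now to your question, which needs a convention for the energies. In what follows, barriers are counted from the minimum at the reactant end of the path; unless something else is named they are given in electronic energy, in the gas phase, at B3LYP-D3(BJ)/def2-SVP. That is also the level at which the saddle point and the minima on both sides were optimised; every other level named below is a single point on those structures.

How high is the climb at the geometry's own level, and where does the product end of the path lie? For the climb the calculation finds a barrier of 53.7 kcal/mol in electronic energy above the minimum at the reactant end of the path at B3LYP-D3(BJ)/def2-SVP in the gas phase. Across the whole step there is a reaction energy in electronic energy between the minima at the two ends of the path at B3LYP-D3(BJ)/def2-SVP in the gas phase that comes to 24.9 kcal/mol.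

What happens when the level changes while the structures stay as they are? Take the levels one by one, beginning with the one whose name is closest to the geometry's own. There the result is a barrier of 54.0 kcal/mol in electronic energy above the minimum at the reactant end of the path at B3LYP/def2-SVP//B3LYP-D3(BJ)/def2-SVP in the gas phase. As for the difference, going from B3LYP-D3(BJ)/def2-SVP to B3LYP/def2-SVP//B3LYP-D3(BJ)/def2-SVP, in electronic energy in the gas phase, moves the barrier, counted from the minimum at the reactant end of the path, by 0.3 kcal/mol, which counts as about the same. This level also yields a reaction energy in electronic energy between the minima at the two ends of the path at B3LYP/def2-SVP//B3LYP-D3(BJ)/def2-SVP in the gas phase that comes to 24.8 kcal/mol.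

The next level has another name in both of its parts. Here the saddle point stands at a barrier of 54.6 kcal/mol in electronic energy above the minimum at the reactant end of the path at M06-2X/def2-TZVP//B3LYP-D3(BJ)/def2-SVP in the gas phase. Against the starting value, going from B3LYP-D3(BJ)/def2-SVP to M06-2X/def2-TZVP//B3LYP-D3(BJ)/def2-SVP, in electronic energy in the gas phase, moves the barrier, counted from the minimum at the reactant end of the path, by 0.9 kcal/mol, which counts as about the same. For the two ends of the path one obtains a reaction energy in electronic energy between the minima at the two ends of the path at M06-2X/def2-TZVP//B3LYP-D3(BJ)/def2-SVP in the gas phase that comes to 21.5 kcal/mol.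

One level remains. It comes with a barrier of 53.0 kcal/mol in electronic energy above the minimum at the reactant end of the path at ωB97M-V/def2-TZVP//B3LYP-D3(BJ)/def2-SVP in the gas phase, and with a reaction energy in electronic energy between the minima at the two ends of the path at ωB97M-V/def2-TZVP//B3LYP-D3(BJ)/def2-SVP in the gas phase that comes to 21.6 kcal/mol. For the barrier, going from B3LYP-D3(BJ)/def2-SVP to ωB97M-V/def2-TZVP//B3LYP-D3(BJ)/def2-SVP, in electronic energy in the gas phase, moves the barrier, counted from the minimum at the reactant end of the path, by 0.7 kcal/mol, which counts as about the same.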